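Look at the board with me: `C[C@@:1]1(C(F)(F)F)[CH2:7][O:5][C:8]1=O>>C[C:1](C(F)(F)F)=[C:8]=O.[CH2:7]=[O:5]`.

The forecaster's first thought on seeing these structures was that this small ring should fall apart into two unsaturated fragments. As drawn, from left to right, this step is a [2+2] cycloreversion of a beta-lactone to a ketene and a carbonyl compound. Let us read the drawing before going further. The ring has four atoms. C1 carries a methyl group and a trifluoromethyl group, and it is bonded to C7 and C8. C7 is a methylene carbon joined to O5, and O5 is joined to C8, which bears the carbonyl oxygen. What has to change? C1-C7 breaks and O5-C8 breaks, while C1-C8 rises to a double bond and C7-O5 rises to a double bond. On the right you meet those pairs again: C1 and C8 in `CC(=C=O)C(F)(F)F`, C7 and O5 in `C=O`.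

How high should such a climb be? The forecaster judged the step to be strongly uphill, and it inferred a barrier of matching height. It guessed a single figure for that barrier.

What about the two ring bonds? The forecaster reasoned that the oxygen is the polar partner of the ketene. It thought the O5-C8 contact would be the one made first in the forward cycloaddition. It expected C1-C7 to have gone much further in the reverse direction, and it expected O5-C8 to keep partial bonding. You should therefore picture, with the forecaster, a saddle point where C1-C7 would be strongly stretched, while O5-C8 would be stretched only moderately. And the overall look of that saddle point? The forecaster concluded that a strongly uphill step should have a transition state resembling the separated products more than the ring, and that it should lie late.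

Now let us turn to the calculation. Barriers are counted from the reactant at its lowest located minimum; unless something else is named they are given in electronic energy, in the gas phase, at M06-2X/def2-TZVP//B3LYP-D3(BJ)/def2-SVP. Begin with the balance of the whole step, which comes to a 37.2 kcal/mol reaction energy in electronic energy between the separate, relaxed molecules of the two sides at M06-2X/def2-TZVP//B3LYP-D3(BJ)/def2-SVP in the gas phase. And the climb itself? The calculation arrives at a 65.0 kcal/mol barrier in electronic energy above the reactant at its lowest located minimum at M06-2X/def2-TZVP//B3LYP-D3(BJ)/def2-SVP in the gas phase. The blind forecast of 58.0 kcal/mol for the barrier in electronic energy above the reactant at its lowest located minimum at M06-2X/def2-TZVP//B3LYP-D3(BJ)/def2-SVP in the gas phase came out 7.0 kcal/mol too low.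

Take the carbon-carbon bond of the ring. The optimised structures have C1-C7 at 1.54 Å at the reactant end of the path, then C1-C7 at 2.19 Å at the transition state. The forecast of 2.25 Å for C1-C7 came out 0.06 Å too long, which counts as a hit.

Now the carbon-oxygen bond of the ring. Here the computed path goes from O5-C8 at 1.36 Å at the reactant end of the path to O5-C8 at 1.92 Å at the transition state. The forecast of 1.85 Å for O5-C8 came out 0.07 Å too short, which counts as a hit.

Lengths tell you only part of the story, so we need two further quantities, and you should know how they are defined. Charges are IAO charges and bond orders are Wiberg bond orders in the IAO basis, at B3LYP-D3(BJ)/def2-SVP. How far have the bonds come? For the pair that breaks, the bond order of C1-C7 at the transition state, 0.35, and that of O5-C8, 0.34, are about the same. The other pair comes in with a bond order of 1.29 for C1-C8 at the transition state and a bond order of 1.45 for C7-O5.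

What do the ring atoms carry? The calculation assigns a charge of -0.09 e on C1 at the reactant end of the path and a charge of -0.20 e on C1 at the transition state. At the methylene carbon you find a charge of -0.04 e on C7 at the reactant end of the path and a charge of 0.12 e on C7 at the transition state. The ring oxygen has a charge of -0.35 e on O5 at the reactant end of the path and a charge of -0.44 e on O5 at the transition state. The carbonyl carbon shows a charge of 0.52 e on C8 at the reactant end of the path and a charge of 0.49 e on C8 at the transition state.

Back to the two breaking bonds, this time as progress along their way. C1-C7 has covered 64% of the way to its product bond order, and O5-C8 has covered 69% of the way to its product bond order. At the transition state, O5-C8 and C1-C7 are about equally far along. The two breaking bonds have made 67% of their change in bond order on average at the transition state. The path has a single stage. Finally, the overall look: the blind forecast that the transition state would be late holds: this is a late transition state.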